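`F[B-:8](F)([CH2:4][CH:1]=[CH2:6])[N+:2](Cc1ccoc1)=[CH2:3]`

Two fluorines and an allyl group sit on the boron B8, the allyl group being attached through its methylene carbon C4. Next to B8 stands the nitrogen N2, formally positive where B8 is formally negative. N2 carries a furylmethyl group and is double-bonded to the methylene carbon C3. Drawn with labels on the reacting atoms, the step runs `F[B-:8](F)([CH2:4][CH:1]=[CH2:6])[N+:2](Cc1ccoc1)=[CH2:3]>>F[B:8](F)[N:2](Cc1ccoc1)[CH2:3][CH2:6][CH:1]=[CH2:4]`. As drawn, from left to right, this step is a transfer of the allyl group from boron to the imine carbon within the adduct of an allylborane with an imine, over a ring of six, giving an aminoborane.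

Reading the two sides against each other, C6-C3 forms and C4-B8 breaks. The double bond of the allyl unit changes place: C1-C4 rises to a double bond and C6-C1 drops to a single bond. N2-C3 drops to a single bond as well. Both formal charges are gone in the product, where B8 still bears its two fluorines and N2. The furan ring is drawn alike on both sides and holds none of the labelled atoms. At the saddle point the reacting atoms form a ring of six, a chair.

The saddle point and the minima on both sides were optimised at B3LYP-D3(BJ)/def2-SVP, and every other level in this discussion is a single point on those geometries. Two questions stay open. How high is the barrier to this transfer, and how far does the number differ from level to level?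

For the energies, unless the sentence names something else, read every energy as electronic energy at B3LYP-D3(BJ)/def2-SVP in the gas phase and every barrier as measured from the reactant at its lowest located minimum. The calculation assigns the transfer a barrier that comes to 5.4 kcal/mol in electronic energy above the reactant at its lowest located minimum at B3LYP-D3(BJ)/def2-SVP in the gas phase. The step as a whole carries a -24.8 kcal/mol reaction energy in electronic energy between the reactant and the product, each at its lowest located minimum at B3LYP-D3(BJ)/def2-SVP in the gas phase.

The basis set comes next, with B3LYP-D3(BJ)/def2-TZVP. On the same structures the transfer now shows a barrier that comes to 6.9 kcal/mol in electronic energy above the reactant at its lowest located minimum at B3LYP-D3(BJ)/def2-TZVP//B3LYP-D3(BJ)/def2-SVP in the gas phase. For the whole step this single point yields a -24.3 kcal/mol reaction energy in electronic energy between the reactant and the product, each at its lowest located minimum at B3LYP-D3(BJ)/def2-TZVP//B3LYP-D3(BJ)/def2-SVP in the gas phase. From B3LYP-D3(BJ)/def2-SVP to B3LYP-D3(BJ)/def2-TZVP//B3LYP-D3(BJ)/def2-SVP the barrier, counted from the reactant at its lowest located minimum, rises by 1.5 kcal/mol; both barriers are in electronic energy in the gas phase.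

What of B3LYP/6-31G(d)? This single point has a barrier that comes to 6.2 kcal/mol in electronic energy above the reactant at its lowest located minimum at B3LYP/6-31G(d)//B3LYP-D3(BJ)/def2-SVP in the gas phase. The step as a whole comes out with a -26.2 kcal/mol reaction energy in electronic energy between the reactant and the product, each at its lowest located minimum at B3LYP/6-31G(d)//B3LYP-D3(BJ)/def2-SVP in the gas phase. From B3LYP-D3(BJ)/def2-SVP to B3LYP/6-31G(d)//B3LYP-D3(BJ)/def2-SVP the barrier, counted from the reactant at its lowest located minimum, moves by 0.8 kcal/mol: the two values count as about the same; both barriers are in electronic energy in the gas phase.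

The remaining level to take up is ωB97X-D/6-311+G(d,p). The transfer here has a barrier that comes to 8.3 kcal/mol in electronic energy above the reactant at its lowest located minimum at ωB97X-D/6-311+G(d,p)//B3LYP-D3(BJ)/def2-SVP in the gas phase. Between the two ends of the step stands a -25.7 kcal/mol reaction energy in electronic energy between the reactant and the product, each at its lowest located minimum at ωB97X-D/6-311+G(d,p)//B3LYP-D3(BJ)/def2-SVP in the gas phase. From B3LYP-D3(BJ)/def2-SVP to ωB97X-D/6-311+G(d,p)//B3LYP-D3(BJ)/def2-SVP the barrier, counted from the reactant at its lowest located minimum, rises by 2.9 kcal/mol; both barriers are in electronic energy in the gas phase.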